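Look at the reacting atoms in this reaction and read off what each one carries: `Fc1cccc([N+:5]([CH-:1][CH:6]=[CH2:3])=[CH2:8])c1>>Fc1cccc([N:5]2[CH:1]=[CH:6][CH2:3][CH2:8]2)c1`. What sits on N5? An aryl ring, and that ring holds one fluorine, in the meta position relative to the ring carbon bonded to N5. This aryl ring is the one substituent on the reacting atoms other than hydrogen. And the carbons? C1 carries one hydrogen and C6 carries one hydrogen, while C3 and C8 are methylene ends with two hydrogens each. None of these four carbons bears any group beyond hydrogen. What about charges? You see a formal positive charge on N5 and a formal negative charge on C1, and C1 stands directly between N5 and C6. Two double bonds are drawn on the left, one joining N5 to C8 and one joining C6 to C3.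

As drawn, from left to right, this step is a 1,5-electrocyclisation of a C-vinyl azomethine ylide.

Now walk along the chain with your finger: C8, N5, C1, C6, C3. That chain is open, with a methylene carbon at each end. Where can a new bond go? Between those two ends: C8-C3 forms, and this is the one bond that forms in the step. What happens to the rest of the chain? N5-C8 drops to a single bond, and C6-C3 drops to a single bond. C1-C6 rises to a double bond. Does any bond break? None does, as drawn: each atom keeps the neighbours it had on the left, and C8 and C3 each take on one more.

Read the right side the same way. The product carries no formal charges, and N5 is a neutral nitrogen bonded to three carbons: C1, C8 and the aryl ring. The product holds a five-membered ring made of one nitrogen and four carbons. Inside that ring, the one double bond joins C1 to C6, with C1 bonded to the nitrogen. C3 and C8 are now neighbouring methylene carbons, each still with its two hydrogens. The aryl ring, with its meta fluorine, stays on N5 and stands outside the new ring.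

How far a bond has come means the share that it has made of its change in Wiberg bond order between the path's two ends; energies are electronic, at B3LYP-D3(BJ)/def2-SVP, in the gas phase, counted from the minimum at the reactant end of the path. 8.5 kcal/mol is the barrier, -44.1 kcal/mol the reaction energy. At the saddle point C8-C3 measures 2.49 Å (bond order 0.43). The forming bond has come 31% of its way at the saddle point; the 95 steps of its class computed alike show a median of 31%, eight of ten between 30% and 33%: this step lies at that median. These steps split at their median reaction energy, -40.9 kcal/mol: the more downhill half has its saddle points at a median of 31%, the other half at 32%: within a point of each other: in this class the two halves do not part; this step is of the more downhill half. Beside two other classes computed alike, from the most downhill on, each with its median reaction energy and the median of how far the bonds have come at its saddle points: this step's class, 95 steps: -40.9 kcal/mol, 31%; a six-electron ring closure of a dienylketene to a cyclohexa-2,4-dienone, 118 steps: -28.6 kcal/mol, 27%; a loss of carbon monoxide from a furan-2,3-dione to an alpha-oxoketene, 307 steps: +19.0 kcal/mol, 68%. A next step of this step's class has 2 points to allow for around the class's median: eight of ten or more of its steps keep within that.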